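For the step `C[C:5]1=[CH:6][CH:7]=[C:3](c2ccccc2Cl)[CH2:1][S:2](=O)(=O)[CH2:4]1>>C[C:5](/[CH:6]=[CH:7]\[C:3](c1ccccc1Cl)=[CH2:1])=[CH2:4].O=[S:2]=O`, how far and which way does the reaction energy shift between the two levels of theory, does this step go with its class, and what margin belongs on a further step of the class?

C1-S2 and C4-S2 have to break, while C1-C3, C7-C6 and C5-C4 each rise to a double bond and C3-C7 and C6-C5 each drop to a single bond. As drawn, from left to right, this step is a cheletropic loss of sulfur dioxide from a 2,7-dihydrothiepine 1,1-dioxide to a hexa-1,3,5-triene whose middle double bond is cis along the chain.

The reactant is a seven-membered ring of six carbons and one sulfur, running S2, C1, C3, C7, C6, C5, C4 and back to S2. S2 carries two doubly bonded oxygen atoms beside its two ring carbons. C1 and C4 are methylene groups, each with two hydrogens. The ring double bonds are C3-C7 and C6-C5, linked by the single bond C7-C6. C3 bears a phenyl ring with a chlorine atom on the carbon next to the point of attachment, and C5 bears a methyl group; C6 and C7 each hold one hydrogen.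

Two molecules stand on the product side. The organic product is an open chain of six carbons in the order C1, C3, C7, C6, C5, C4, with a double bond at each end and one in the middle. C1 and C4 are its two methylene ends. The other product consists of S2 and its two oxygen atoms, each doubly bonded to S2.

Reaction energies are differences between the separate, relaxed molecules of the two sides; the energies are electronic, in the gas phase; both levels are run on one set of geometries, from B3LYP-D3(BJ)/def2-SVP. This step's reaction energy is 19.0 kcal/mol at B3LYP-D3(BJ)/def2-SVP and 25.7 kcal/mol at ωB97M-V/def2-TZVP: the reaction energy shifts by +6.7 kcal/mol. Among the 137 steps counted for this class, the median shift is +7.2 kcal/mol and eight of ten fall between +5.3 kcal/mol and +8.6 kcal/mol; this step, one of those counted, lies inside that span. On a further step of the class, add 7.2 kcal/mol to the value at B3LYP-D3(BJ)/def2-SVP, and the result estimates that step's reaction energy at ωB97M-V/def2-TZVP, with a margin of 1.9 kcal/mol, as far as that span reaches from the median; it is the shift's spread that the margin measures: how near either level comes to the true value is another matter. Applied to this step, the rule turns 19.0 kcal/mol into 26.2 kcal/mol (plus 7.2 kcal/mol); at ωB97M-V/def2-TZVP the calculation gives 25.7 kcal/mol; the difference, 0.5 kcal/mol, is inside the margin.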